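Which bonds change between the labelled atoms in the step `O=[C:9]1[CH2:4][C@@:8](c2ccccn2)(C(F)(F)F)[O:3]1>>O=[C:9]=[CH2:4].FC(F)(F)[C:8](c1ccccn1)=[O:3]`, and what does each of those atoms bear on either side of it?

The reactant `O=[C:9]1[CH2:4][C@@:8](c2ccccn2)(C(F)(F)F)[O:3]1` places two groups on C8: a trifluoromethyl group and a pyridine ring, joined through the ring carbon next to its nitrogen. C8 also bears O3 and C4, so it carries no hydrogen and is the stereocentre of the molecule. Next to C8 stands C4, a methylene carbon with two hydrogens, and next to C4 stands C9, the carbonyl carbon. As drawn, from left to right, this step is a [2+2] cycloreversion of a beta-lactone to a ketene and a carbonyl compound.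

The lactone is a four-membered ring of C9, C4, C8 and O3, with O3 as the ring oxygen, bonded to both C8 and C9. The trifluoromethyl group and the pyridine ring stand outside this ring, and their bonds to C8 are the same on both sides of the arrow. The carbonyl oxygen on C9 is likewise the same on both sides.

Two ring bonds break, C4-C8 and O3-C9, and these are opposite sides of the ring, so one molecule becomes two. C4-C9 rises to a double bond, which gives the ketene `O=[C:9]=[CH2:4]`: C9 now bears two double bonds, one to C4 and one to its oxygen, and C4 is a methylene end with both of its hydrogens. C8-O3 rises to a double bond, which gives the ketone `FC(F)(F)[C:8](c1ccccn1)=[O:3]`: C8 now bears O3 as a carbonyl oxygen beside the trifluoromethyl group and the pyridine ring, and it is no longer a stereocentre. No hydrogen changes its place in this step.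

Both barriers count from the reactant at its lowest located minimum, at B3LYP-D3(BJ)/def2-SVP in the gas phase, with geometries and harmonic frequencies of that level; in this class one molecule passes through the saddle point. Zero-point energy is what a molecule's vibrations keep at absolute zero; a barrier takes in its change from starting point to saddle point. A correction of -2.9 kcal/mol leads from 54.8 kcal/mol in electronic energy to 51.9 kcal/mol with zero-point energy. In the 166 reactions counted for this class the median correction is -3.0 kcal/mol, four in five from -3.5 kcal/mol to -2.6 kcal/mol. Taking 3.0 kcal/mol off the electronic barrier of each of these reactions gave the one with zero-point energy to within 0.5 kcal/mol in at least four cases in five: the margin to keep. Here: 54.8 kcal/mol less 3.0 kcal/mol leaves 51.8 kcal/mol, against 51.9 kcal/mol computed: 0.1 kcal/mol apart, inside the margin.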